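Student: How do I work out what happens when this formamide falls apart into three molecules?

Here is the problem. Take the reaction `CC(C)[N:1]([CH:4]=[O:5])[CH3:7]>>[O+:5]#[C-:4].CC(C)[N:1]=[CH2:7].[H][H]`. How high is the barrier above the reactant, and how do H4-H7 and N1-C4 compare in how far along they are at the transition state? Give the answer in the following convention. The energies are electronic energies at B3LYP-D3/TZVP in the gas phase, each side as the set optimised it, each molecule on its own: the energies and the saddle point come from the RGD1 data set, which assigned the saddle point to this reaction with a trained classifier and reports no path followed from it at a DFT level. Ours are the bond orders (Wiberg, IAO basis) and the IAO charges, at B3LYP-D3(BJ)/def2-SVP on the set's geometries.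

Read the structures to begin. In the reactant `CC(C)[N:1]([CH:4]=[O:5])[CH3:7]`, N1 carries an isopropyl group, a methyl group at C7 and the formyl carbon C4, which holds H4 and O5. The products are carbon monoxide, the imine `CC(C)[N:1]=[CH2:7]` and dihydrogen. Setting the two sides next to each other, three bonds break, namely C4-H4, C7-H7 and N1-C4. One bond, H4-H7, forms. In the drawings C7-N1 rises to a double bond and C4-O5 to a triple bond.

What shape does the saddle point take? The reacting atoms N1, C4, H4, H7 and C7 form a ring of five atoms. How close have the two hydrogens come, and how stretched are the breaking bonds? The optimised saddle point shows 0.90 Å for H4-H7 and 1.58 Å for C4-H4 and 1.65 Å for C7-H7 and 1.81 Å for N1-C4 at the transition state.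

How far has each bond changed in this one picture? For the new bond and the bond from nitrogen to the formyl carbon, the bond orders say that H4-H7 has made 56% of its change in bond order, and N1-C4 has made 53% of its change in bond order. On the comparison asked for: H4-H7 and N1-C4 are about equally far along at the transition state. For the two bonds from carbon to hydrogen, at the transition state, C7-H7 and C4-H4 are about equally far along. Where does the saddle point stand between the two sides? By the computed bond orders, the transition state is central.

How high is the climb? The calculation finds an 86.3 kcal/mol barrier above the reactant. What do the three products cost? The two sides differ by a reaction energy that comes to 49.5 kcal/mol. For the back reaction that leaves a reverse barrier of 36.8 kcal/mol above the separate products.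

In short: a barrier of 86.3 kcal/mol above the reactant at B3LYP-D3/TZVP; H4-H7 and N1-C4 equally far along at the transition state.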